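`C/[CH:3]=[CH:7]/[CH2:4][O:6]/[CH:2]=[CH:8]/F`

Before any number is trusted, it has to be clear which atoms take part. The reacting atoms form a ring of six: C3, C7, C4, O6, C2 and C8. In the reactant `C/[CH:3]=[CH:7]/[CH2:4][O:6]/[CH:2]=[CH:8]/F` five of the six links of that ring are already bonds. C3 and C7 share a double bond, C7 is joined to the methylene carbon C4, C4 hangs on the ether oxygen O6, O6 is bound to C2, and C2 and C8 share the second double bond. C3 carries a methyl group and C8 carries the fluorine. The sixth link is the open one, between C8 and C3.

The product `C[C@H:3]([CH:7]=[CH2:4])[C@@H:8](F)[CH:2]=[O:6]` shows what has to happen. C8-C3 forms. O6-C4 breaks. C2-O6 rises to a double bond, which gives the aldehyde, and C4-C7 rises to a double bond, which gives the vinyl end. C8-C2 drops to a single bond, and C7-C3 drops to a single bond. One bond forms, one breaks, and four change their order around the ring. Both C3 and C8 end as stereocentres. In the calculation the six-membered ring at the transition state has a boat shape.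

The drawings leave several things open. How high is the climb? Where on the way does the top lie? Do the carbon-oxygen bond and the new carbon-carbon bond change together, or one after the other?

None of this can be asked without agreed terms. For the bonds, charges are IAO charges and bond orders are Wiberg bond orders in the IAO basis. For the energies, the level is B3LYP-D3(BJ)/def2-SVP in the gas phase and the energies are given in electronic energy, unless something else is named; a barrier is counted from the minimum at the reactant end of the path.

Now the walk from the reactant end. The two things to watch in the molecule are the distance across the open link and the state of the ether bond at C4. The computed path shows that at 24% of the stretch of the path in which the bonds change the electronic energy at B3LYP-D3(BJ)/def2-SVP in the gas phase is 22.7 kcal/mol above the minimum at the reactant end of the path, with C8-C3 at 2.63 Å (bond order 0.09), O6-C4 at 1.78 Å (0.62).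

What has to be known next is the location of the top. In the calculation, the transition state lies at 42% of the stretch of the path in which the bonds change. What does the molecule look like there? At the top of the profile, at 42% of the stretch of the path in which the bonds change the electronic energy at B3LYP-D3(BJ)/def2-SVP in the gas phase is 26.1 kcal/mol above the minimum at the reactant end of the path, with C8-C3 at 2.47 Å (bond order 0.24), O6-C4 at 2.04 Å (0.35).

The height itself comes next. The path has a 26.1 kcal/mol barrier in electronic energy above the minimum at the reactant end of the path at B3LYP-D3(BJ)/def2-SVP in the gas phase. Is one figure enough for a sceptic? Beside it stands a 33.2 kcal/mol barrier in electronic energy above the minimum at the reactant end of the path at ωB97M-V/def2-TZVP//B3LYP-D3(BJ)/def2-SVP in the gas phase.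

Then the question of sequence, which two distances at single points leave for the whole path to settle. Followed from end to end, along the path O6-C4 changes before C8-C3. Is there any pause between the two events? The computed answer is that along the path the bonds change in one stage.

What remains is the product end of the stretch. There the thing to look at is how close C8 and C3 stand and what is left between O6 and C4. The optimised path has it that at 98% of the stretch of the path in which the bonds change the electronic energy at B3LYP-D3(BJ)/def2-SVP in the gas phase is 0.3 kcal/mol above the minimum at the reactant end of the path, with C8-C3 at 1.72 Å (bond order 0.87), O6-C4 at 2.53 Å (0.02).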